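What is the barrier of this step, and how does its number depend on the starting point of the count, the level of theory and the medium?

The ring of atoms in which the bonds change is read off the reaction `Br[C:4]#[N+:1][O-:9].C/[CH:6]=[N:7]/C>>C[C@@H:6]1[O:9][N:1]=[C:4](Br)[N:7]1C`. It has five atoms: C4, N1 and O9 of the bromine-bearing molecule `[O-:9][N+:1]#[C:4]Br`, then N7 and C6 of `C/[CH:6]=[N:7]/C`. C4 carries the bromine, N7 carries a methyl group, and C6 carries the other methyl group and a hydrogen. Two bonds form, C4-N7 and O9-C6. N7-C6 drops to a single bond. C4-N1 is drawn triple on the left and double on the right. As drawn, from left to right, this step is a 1,3-dipolar cycloaddition of a nitrile oxide to an imine.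

Three questions stay open. How high is the saddle point? From which zero is that height counted? How far does the number move when the level or the medium changes?

Energies are given in electronic energy at ωB97M-V/def2-TZVP//B3LYP-D3(BJ)/def2-SVP in the gas phase, unless something else is named, and a barrier is counted from the separated molecules. For this saddle point the calculation finds a barrier of 8.8 kcal/mol in electronic energy above the separated molecules at ωB97M-V/def2-TZVP//B3LYP-D3(BJ)/def2-SVP in the gas phase.

The separated molecules are one starting point. The complex of the two partners, the minimum at the reactant end of the path, is another. That minimum gives the saddle point a barrier of 13.6 kcal/mol in electronic energy above the complex of the two partners at ωB97M-V/def2-TZVP//B3LYP-D3(BJ)/def2-SVP in the gas phase. How far apart do the two zeros lie? Counted from the complex of the two partners the barrier in electronic energy at B3LYP-D3(BJ)/def2-SVP in the gas phase is 6.3 kcal/mol higher than counted from the separated molecules. Keep basis-set superposition in mind: with a double-zeta basis, partners that sit close use each other's basis functions, so the complex and the saddle point both come out a few kcal/mol too low relative to the separated molecules.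

Next comes the level of theory, with the optimised structures left as they are. With the saddle point and the minima on both sides kept as optimised at B3LYP-D3(BJ)/def2-SVP, the barrier in electronic energy above the separated molecules in the gas phase comes to 4.6 kcal/mol at B3LYP-D3(BJ)/def2-SVP, 2.5 kcal/mol at B3LYP-D3(BJ)/6-31G(d), 10.9 kcal/mol at ωB97X-D/def2-TZVP and 8.8 kcal/mol at ωB97M-V/def2-TZVP. Each level can also be read against the level of the geometry. Going from B3LYP-D3(BJ)/def2-SVP to B3LYP-D3(BJ)/6-31G(d)//B3LYP-D3(BJ)/def2-SVP, in electronic energy in the gas phase, lowers the barrier, counted from the separated molecules, by 2.1 kcal/mol. Then, going from B3LYP-D3(BJ)/def2-SVP to ωB97X-D/def2-TZVP//B3LYP-D3(BJ)/def2-SVP, in electronic energy in the gas phase, raises the barrier, counted from the separated molecules, by 6.3 kcal/mol.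

Last comes the medium. Going from the gas phase to a conductor-like polarizable continuum model of acetonitrile at B3LYP-D3(BJ)/def2-SVP, in electronic energy, raises the barrier, counted from the separated molecules, by 1.5 kcal/mol, while going from the gas phase to the SMD (solvation model based on density) continuum model of acetonitrile at B3LYP-D3(BJ)/def2-SVP, in electronic energy, moves the barrier, counted from the separated molecules, by 0.3 kcal/mol, which counts as about the same. For the second solvent, going from the gas phase to a conductor-like polarizable continuum model of toluene at B3LYP-D3(BJ)/def2-SVP, in electronic energy, moves the barrier, counted from the separated molecules, by 0.8 kcal/mol, which counts as about the same, while going from the gas phase to the SMD (solvation model based on density) continuum model of toluene at B3LYP-D3(BJ)/def2-SVP, in electronic energy, moves the barrier, counted from the separated molecules, by 0.2 kcal/mol, which counts as about the same.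

Where does the step lead? The path ends at the closed ring of `C[C@@H]1ON=C(Br)N1C`. The step has a reaction energy in electronic energy between the minima at the two ends of the path at ωB97M-V/def2-TZVP//B3LYP-D3(BJ)/def2-SVP in the gas phase that comes to -48.3 kcal/mol. It also has a reaction energy in electronic energy between the minima at the two ends of the path at B3LYP-D3(BJ)/def2-SVP in the gas phase that comes to -40.7 kcal/mol.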